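How far, and which way, is the barrier of a step like this corrected, and what margin do I keep on a further one?

Begin with the groups at the reacting atoms, in the reaction as drawn: `Fc1ccc([C:3]#[N+:8][CH2-:5])cc1.FC(F)(F)OC[C:2]#[CH:9]>>Fc1ccc([C:3]2=[N:8][CH2:5][C:2](COC(F)(F)F)=[CH:9]2)cc1`. The step drawn here, read from left to right, is a 1,3-dipolar cycloaddition of a nitrile ylide to an alkyne.

In the ylide `[CH2-:5][N+:8]#[C:3]c1ccc(F)cc1`, C3 carries a phenyl ring with a fluorine para to it, and a triple bond joins C3 to N8, which bears the formal positive charge. N8 is also bonded to C5, a methylene end with two hydrogens and the formal negative charge. The alkyne `[CH:9]#[C:2]COC(F)(F)F` has its triple bond, C9-C2, at the end of the chain. C9 carries one hydrogen. C2 carries a methylene group, and that methylene leads through an oxygen to a trifluoromethyl group.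

Two bonds form. C3-C9 joins the aryl-bearing end of the ylide to the terminal alkyne carbon, and C5-C2 joins the methylene end of the ylide to the substituted alkyne carbon. What is new in the product `Fc1ccc([C:3]2=[N:8][CH2:5][C:2](COC(F)(F)F)=[CH:9]2)cc1` is a five-membered ring of C3, N8, C5, C2 and C9, drawn with no formal charges. It has a double bond between C3 and N8 and a second double bond, C9-C2. In that ring, C3 bears the aryl group, C5 two hydrogens, C9 one hydrogen, and C2 the side chain with the trifluoromethyl group.

Both barriers count from the separated molecules, at B3LYP-D3(BJ)/def2-SVP in the gas phase, with geometries and harmonic frequencies of that level; in this class two molecules meet at the saddle point. The zero-point energy is the vibrational energy left at absolute zero; the saddle point's share less the starting point's is added to the electronic barrier. The electronic barrier of this step, 2.6 kcal/mol, becomes 3.1 kcal/mol with zero-point energy: the correction amounts to +0.5 kcal/mol. Over 167 counted steps of the class: a median correction of +0.9 kcal/mol, +0.5 kcal/mol to +1.2 kcal/mol for four in five; this step's correction lies at the lower end of that range. A margin of 0.4 kcal/mol around the electronic barrier plus 0.9 kcal/mol took in at least four in five of these steps: keep it for a further step. Tried on this step: 2.6 kcal/mol and 0.9 kcal/mol add up to 3.5 kcal/mol; the calculation gives 3.1 kcal/mol: 0.4 kcal/mol off, inside the margin.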